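The bonds to be made and broken stand in the labelled reaction `CC(=O)[N-:8]/[N+:4](C)=[N:1]/C.CC(=O)O[CH:2]=[CH2:5]>>CC(=O)O[C@H:2]1[N:1](C)[N:4](C)[N:8](C(C)=O)[CH2:5]1`. As drawn, from left to right, this step is a 1,3-dipolar cycloaddition of an azimine to an alkene. Two new bonds are needed: N1-C2 forms between a terminal nitrogen of the azimine and the substituted alkene carbon, and N8-C5 forms between the opposite terminal nitrogen and the methylene end of the alkene. No bond breaks outright. N1-N4, a double bond in the azimine, drops to a single bond, and C2-C5, the double bond of the alkene, drops to a single bond as well.

The azimine `CC(=O)[N-:8]/[N+:4](C)=[N:1]/C` is an open chain of three nitrogen atoms, N1, N4 and N8. Its central atom N4 carries a methyl group and a formal positive charge. N1 carries a methyl group of its own. N8 carries a formal negative charge and an acetyl group, so a carbonyl carbon is bonded to it. The two terminal nitrogens of the chain therefore bear different groups, methyl on N1 and acetyl on N8.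

The alkene `CC(=O)O[CH:2]=[CH2:5]` is vinyl acetate. C2 bears one hydrogen and the acetoxy group, bound through its ester oxygen; C5 bears two hydrogens and no other substituent.

The product `CC(=O)O[C@H:2]1[N:1](C)[N:4](C)[N:8](C(C)=O)[CH2:5]1` is a saturated five-membered ring of three nitrogens and two carbons. Going round it, the atoms run C2, N1, N4, N8, C5, and C5 is bonded to C2 again. The acetoxy-bearing carbon C2 is thus bonded to the methyl-bearing N1, and the unsubstituted carbon C5 to the acetyl-bearing N8. N1 and N4 each keep their methyl group, N8 keeps its acetyl group, and C2 keeps its acetoxy group and its hydrogen; C2 is drawn as a stereocentre of one configuration. Each alkene carbon passes from three neighbours to four. N1 and N8 each pass from two neighbours to three, while N4 keeps its three. The drawn charges on N4 and N8 are gone, and every atom of the product is neutral as drawn. The transition state of this step has the endo shape.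

Energies are electronic, at B3LYP-D3(BJ)/def2-SVP in the gas phase, counted from the complex of the two partners; how far a bond has come means the share made of its change in Wiberg bond order between the path's two ends. 18.2 kcal/mol up to the saddle point, -27.0 kcal/mol from end to end of the path. At the saddle point N1-C2 measures 2.15 Å (bond order 0.37) and N8-C5 measures 2.02 Å (bond order 0.43). On the mean the two forming bonds have come 39% of their way at the saddle point; the 45 steps of its class computed alike show a median of 39%, eight of ten between 35% and 41%: this step lies inside that span. Halved at the median of their reaction energies, -26.9 kcal/mol, these steps show a median of 38% at the saddle points of the more downhill half and of 40% in the other half: in this class the bonds have come less far at the saddle points of the more downhill steps; this step is of the more downhill half. Its class beside two others computed alike, in the order of their median reaction energies; each gives that median and the median of how far the bonds have come at the saddle points: a diimide reduction of an alkyne, 67 steps: -89.5 kcal/mol, 15%; this step's class, 45 steps: -26.9 kcal/mol, 39%; a loss of carbon dioxide from a 1,3,4-oxathiazol-2-one to a nitrile sulfide, 44 steps: +8.6 kcal/mol, 62%. On a next step of this step's class allow for 4 points to either side of the class's median: eight of ten or more of its steps lie within that; less far the more downhill that next step is.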